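A methoxy group on a benzene ring and an amino nitrogen on a five-membered ring sit beside the turning bond in `COc1c[c:2]([O:7]C)[c:6](-[c:8]2[n:1]c3ccc(Br)cn3[c:4]2[NH:5]c2c(C)cccc2C)[cH:3]c1`, case A, and in `COc1ccc(C[NH:18][c:16]2n3ccccc3[n:11][c:14]2-[c:13]2[cH:10]ccc[c:17]2[O:12]C)cc1`, case B. The step, each time, is a turn around the bond between two aromatic rings, through the flat form. Of the four atoms beside the axis of case A, N1 is bare, C4 bears a nitrogen substituent, C3 bears a hydrogen and C2 bears a methoxy group. Around C14-C13 of case B, C16 bears a nitrogen substituent, N11 is bare, C17 bears a methoxy group and C10 bears a hydrogen. Each axis joins a benzene carbon to a carbon of the five-membered ring of a fused bicycle, whose five- and six-membered rings share a nitrogen, and the four neighbours are of the same kinds in both molecules. The difference at the moving part lies on the amino nitrogen, which carries a hydrogen in each case, together with a dimethylphenyl ring in case A and a methoxybenzyl group in case B. Both energies and geometries were computed with the neural network potential OrbMol v2. The account begins with the first drawing. In the flat form of case A C4 lines up with C3, and N1 with C2. The twist about C8-C6 of case A reads 3° in the transition state, against about 60° at the start and about 50° at the end. At the saddle point the torsion angle C4-C8-C6-C2 of case A comes to -176°. To read the contacts, note that N5 is the amino nitrogen on C4, H3 is the hydrogen on C3, and O7 is the methoxy oxygen on C2. At the transition state, where C4 of case A meets C3, N5···H3 is down to 2.25 Å. On the edge where N1 of case A faces C2, the closest contact at the saddle point is N1···O7 at 2.66 Å. C8-C6 of case A reads 1.48 Å at the transition state, against 1.47 Å at the start and 1.47 Å at the end. The angle C4-C8-C6 of case A goes from 125° at the start to 127° in the transition structure and to 126° at the end. Gas-phase electronic energy is meant, measured from the starting minimum. The profile contains a climb of 3.4 kcal/mol to the saddle point for case A and a return barrier of case A of 2.1 kcal/mol. One starting conformer of each molecule was followed. Counted from the start, the final form of case A is 1.3 kcal/mol higher. The second drawing is read in the same order. At the saddle point C16 of case B faces C10 and N11 faces C17. At the start the twist about C14-C13 of case B is about 40°, at the saddle point 1°, at the end about 50°. Here H18 sits on the amino nitrogen at C16, H10 sits on C10, and O12 is the methoxy oxygen on C17. At the transition state, where C16 of case B meets C10, H18···H10 is down to 1.92 Å. The distance H18···O12 of case B moves from 2.1 Å through 5.5 Å at the saddle to 5.0 Å. The path then requires an 11.4 kcal/mol barrier for case B. The potential imitates ωB97M-V in def2-TZVPD. Counted from the start, the final form of case B is 3.1 kcal/mol higher. Each molecule has one computed saddle point here, and others may exist. Away from the axis, case A alone carries a bromine on the six-membered ring of the bicycle and a second methoxy group on the benzene ring. These molecules differ in more than the groups next to the axis. Set side by side, the two profiles give the comparison the answer ends on. The barrier of case B is 8.0 kcal/mol higher than that of case A.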